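Notes for later, on this single step. Start from the drawing: `O=C1CC[N+:5](=[CH2:8])[N-:4]1.O=C[CH:6]=[CH2:2]>>O=C[C@@H:6]1[N:4]2C(=O)CC[N:5]2[CH2:8][CH2:2]1`. In the first partner, N5 carries the positive charge and a double bond to the methylene carbon C8. N5 is joined directly to N4, which carries the negative charge. N4 has the ring carbonyl group right next to it, while the other ring neighbour of N5 is a methylene carbon. That partner's ring has five members. In the second partner, the double bond runs from the terminal methylene carbon C2 to C6, and C6 bears the formyl group. The step drawn here, read from left to right, is a 1,3-dipolar cycloaddition of an azomethine imine to an alkene.

Two bonds form, C8-C2 and N4-C6. C8-N5 drops to a single bond, and C2-C6 drops to a single bond as well. The drawn product is two five-membered rings sharing a nitrogen-nitrogen bond, with the formyl group still in place on C6. The transition state studied here has the exo shape, with formyl as the reference group, and it is s-cis.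

Conventions for everything below: the level is B3LYP-D3(BJ)/def2-SVP in the gas phase, the energies are given in electronic energy and a barrier is counted from the complex of the two partners, unless something else is named. Also, by bond order is meant the Wiberg bond order in the IAO basis.

The atoms to watch are C8 facing C2 and N4 facing C6. 3% of the way along the stretch of the path in which the bonds change, the electronic energy at B3LYP-D3(BJ)/def2-SVP in the gas phase lies 3.3 kcal/mol above the complex of the two partners; C8-C2 measures 2.74 Å (bond order 0.07), N4-C6 measures 2.67 Å (0.05).

Do C8-C2 and N4-C6 change together or one after the other? Along the path C8-C2 changes before N4-C6. How far along the stretch does each of them reach the middle of its change? C8-C2 has made half of its change by 42% of the stretch of the path in which the bonds change, and N4-C6 has made half of its change by 68% of that stretch. The path has a single stage.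

Where does the transition state lie? The transition state is reached at 39% of the stretch of the path in which the bonds change. How high does the path climb to get there? The calculation gives a barrier that comes to 9.2 kcal/mol in electronic energy above the complex of the two partners at B3LYP-D3(BJ)/def2-SVP in the gas phase. Next to it stands a barrier that comes to 12.9 kcal/mol in electronic energy above the complex of the two partners at ωB97M-V/def2-TZVP//B3LYP-D3(BJ)/def2-SVP in the gas phase.

How far have the two forming bonds come at that saddle point? At the transition state the two forming bonds stand, on average, at 33% of their change in bond order; under 40% counts as early and over 60% as late, so it is early; the per cent of the stretch measures something else, the place on the way. Which of them has come further? At the transition state, N4-C6 is less advanced than C8-C2.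

For the actual distances at the saddle point, go back to the same two pairs, C8 with C2 and N4 with C6. 39% of the way along the stretch of the path in which the bonds change, the electronic energy at B3LYP-D3(BJ)/def2-SVP in the gas phase lies 9.2 kcal/mol above the complex of the two partners; C8-C2 measures 2.08 Å (bond order 0.44), N4-C6 measures 2.41 Å (0.21).

The point at 39% of that stretch is not the path's end: its energy stands 39.5 kcal/mol above the minimum at the product end of the path. The whole step has a reaction energy of -30.3 kcal/mol in electronic energy between the minima at the two ends of the path at B3LYP-D3(BJ)/def2-SVP in the gas phase.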